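Let us put the two molecules on the board and read off what sits on each reacting atom. In `C/[N+:9]([CH2-:4])=[CH:3]/[C:5](C)=O`, N9 carries the formal positive charge, a methyl group and two carbons. C4 is a methylene end with the formal negative charge. C3 bears one hydrogen and the acetyl group, attached through C5, and is joined to N9 by a double bond. In `c1coc([C:1]#[CH:6])n1`, C6 is the terminal alkyne carbon with its hydrogen. C1 bears the oxazole ring, attached at the ring carbon that lies between oxygen and nitrogen. As drawn, the whole change is `C/[N+:9]([CH2-:4])=[CH:3]/[C:5](C)=O.c1coc([C:1]#[CH:6])n1>>C[N:9]1[CH2:4][CH:6]=[C:1](c2ncco2)[C@H:3]1[C:5](C)=O`.

As drawn, from left to right, this step is a 1,3-dipolar cycloaddition of an azomethine ylide to an alkyne.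

Reading the right-hand side, C3-C1 forms and C4-C6 forms. The drawn product holds a five-membered ring. C1-C6, drawn triple in the alkyne, is drawn double in that ring, and C3-N9, drawn double in the ylide, is drawn single. The acetyl group stays on C3, the oxazole ring stays on C1, and C6 keeps its hydrogen.

The setting, unless another is named: electronic energy, B3LYP-D3(BJ)/def2-SVP, the gas phase, with a barrier measured from the complex of the two partners. Bond orders are Wiberg bond orders in the IAO basis and charges are IAO charges.

The atoms to watch are C3 with C1, and C4 with C6. 1% into the stretch of the path in which the bonds change, the electronic energy at B3LYP-D3(BJ)/def2-SVP in the gas phase stands at 4.6 kcal/mol above the complex of the two partners; C3-C1 is 2.89 Å long (bond order 0.04), C4-C6 is 2.63 Å long (0.08).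

How high does the climb go from the complex? The calculation gives a barrier that comes to 8.0 kcal/mol above the complex of the two partners, in electronic energy at B3LYP-D3(BJ)/def2-SVP in the gas phase. Beside it stands a barrier that comes to 10.5 kcal/mol above the complex of the two partners, in electronic energy at ωB97M-V/def2-TZVP//B3LYP-D3(BJ)/def2-SVP in the gas phase.

Where on the path does the transition state lie? The transition state comes at 24% of the stretch of the path in which the bonds change. Its shape is s-cis: the oxygen of the carbonyl group on C3 stands on the same side of its bond to C3 as the double bond to N9.

How far have the forming bonds come at that saddle point? Early or late is judged here by the bond orders: on average the two forming bonds have come 22% of their way at the transition state (early under 40%, late over 60%), which makes it early; the place on the way, in per cent of the stretch, is a second measure.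

Do C3-C1 and C4-C6 change together, or one after the other? Along the path C3-C1 lags behind C4-C6. On the computed path, C4-C6 has made half of its change by 34% of the stretch of the path in which the bonds change, and C3-C1 has made half of its change by 68% of that stretch. The path has a single stage.

We return to the same two pairs of atoms, C3 with C1 and C4 with C6, at the close of the stretch. 100% into the stretch of the path in which the bonds change, the electronic energy at B3LYP-D3(BJ)/def2-SVP in the gas phase stands at 43.0 kcal/mol below the complex of the two partners; C3-C1 is 1.59 Å long (bond order 0.90), C4-C6 is 1.53 Å long (1.00).

The point at 100% of that stretch is not the path's end: its energy stands 18.0 kcal/mol above the minimum at the product end of the path. The whole path carries a -61.0 kcal/mol reaction energy between the minima at the two ends of the path, in electronic energy at B3LYP-D3(BJ)/def2-SVP in the gas phase.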